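`COC[C:7]#[N+:3][CH2-:4].CC[C:6](C(F)(F)F)=[O:9]`

Look at C7, everyone: it is the one position that changes in this series. Eight groups are tried on it: methoxymethyl, difluoromethyl, 4-bromophenyl, 4-cyanophenyl, 3-cyanophenyl, 2-fluorophenyl, 3,5-difluorophenyl and pentafluorophenyl.

What reaction are we talking about? Here it is as drawn for the methoxymethyl member: `COC[C:7]#[N+:3][CH2-:4].CC[C:6](C(F)(F)F)=[O:9]>>CC[C@@:6]1(C(F)(F)F)[C:7](COC)=[N:3][CH2:4][O:9]1`. You see two partners. One is `[CH2-:4][N+:3]#[C:7]COC`, where the chain runs from the group through C7 and N3 to the methylene end C4. N3 carries a formal positive charge, C4 a formal negative one. The other partner is `CC[C:6](=[O:9])C(F)(F)F`, the same ketone in all eight members, with an ethyl and a trifluoromethyl group on the carbonyl carbon C6 and the oxygen O9 on that carbon.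

Which bonds form? Two: C7-C6 forms and C4-O9 forms. The carbonyl bond C6-O9 drops to a single bond, and the triple bond C7-N3 drops to a double bond. Now read around the product, `CC[C@]1(C(F)(F)F)OCN=C1COC`. Its ring has five atoms: three carbons, one nitrogen and one oxygen.

Where does the variation sit? Directly on C7, one of the two carbons of the new C7-C6 bond. How can you sort the eight as drawn? Begin with the atom bound to C7. In the methoxymethyl and difluoromethyl members it is an open-chain carbon; the difluoromethyl partner is `[CH2-:4][N+:3]#[C:7]C(F)F`. In the other six it is a carbon of a benzene ring. Then take the place of the ring substituents. The 2-fluorophenyl member has a fluorine on the ring carbon next to the one bound to C7, and the pentafluorophenyl member, `[CH2-:4][N+:3]#[C:7]c1c(F)c(F)c(F)c(F)c1F`, has fluorine on all five free ring positions. The 3-cyanophenyl and 3,5-difluorophenyl members carry their groups one ring atom beyond that neighbour. The 4-bromophenyl and 4-cyanophenyl members carry theirs opposite the carbon bound to C7.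

So you have two questions. How high is the climb to the transition state for each member? And what changes from member to member along with it?

Take the climb. Energies are given in electronic energy at ωB97M-V/def2-TZVP//B3LYP-D3(BJ)/def2-SVP in the gas phase and a barrier is counted from the complex of the two partners, unless something else is named. Set the methoxymethyl member beside the 4-bromophenyl member: the barrier in electronic energy above the complex of the two partners at ωB97M-V/def2-TZVP//B3LYP-D3(BJ)/def2-SVP in the gas phase for the methoxymethyl member, 2.0 kcal/mol, and that for the 4-bromophenyl member, 2.0 kcal/mol, are about the same. Now the 4-cyanophenyl and pentafluorophenyl members: the barrier in electronic energy above the complex of the two partners at ωB97M-V/def2-TZVP//B3LYP-D3(BJ)/def2-SVP in the gas phase for the pentafluorophenyl member, 3.4 kcal/mol, is higher than that for the 4-cyanophenyl member, 2.1 kcal/mol. The 2-fluorophenyl member meets the 3-cyanophenyl member next: the barrier in electronic energy above the complex of the two partners at ωB97M-V/def2-TZVP//B3LYP-D3(BJ)/def2-SVP in the gas phase for the 2-fluorophenyl member, 1.6 kcal/mol, and that for the 3-cyanophenyl member, 2.4 kcal/mol, are about the same. The remaining pair brings in the 3,5-difluorophenyl and difluoromethyl members: the barrier in electronic energy above the complex of the two partners at ωB97M-V/def2-TZVP//B3LYP-D3(BJ)/def2-SVP in the gas phase for the 3,5-difluorophenyl member, 2.2 kcal/mol, and that for the difluoromethyl member, 3.2 kcal/mol, are about the same. The whole series covers a range of 1.8 kcal/mol between the lowest and the highest value of the barrier in electronic energy above the complex of the two partners at ωB97M-V/def2-TZVP//B3LYP-D3(BJ)/def2-SVP in the gas phase in the series.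

Now the bonds themselves. The charges are IAO charges and the bond orders are of Wiberg's kind, in the IAO basis, at B3LYP-D3(BJ)/def2-SVP. How far have they come at the transition state? The transition state is early in all eight members. In numbers, the two forming bonds have made 24% of their change in bond order on average at the transition state of the methoxymethyl member, and the two forming bonds have made 26% of their change in bond order on average at the transition state of the pentafluorophenyl member. Which of the two new bonds has come further? C7-C6 is further along than C4-O9 at the transition state of the methoxymethyl member, and at the transition state of the difluoromethyl member, C7-C6 is further along than C4-O9. How evenly do the two change? The calculation assigns a synchronicity of 0.60 at the transition state of the methoxymethyl member, a synchronicity of 0.64 at the transition state of the difluoromethyl member and a synchronicity of 0.71 at the transition state of the pentafluorophenyl member.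

Take one distance next, C4-O9 itself. The optimised structures place the members in rising order of the length of C4-O9 at the transition state: the pentafluorophenyl member, 2.30 Å; the 2-fluorophenyl member, 2.35 Å, and the 3,5-difluorophenyl member, 2.36 Å, and the 3-cyanophenyl member, 2.36 Å, and the 4-bromophenyl member, 2.37 Å, and the 4-cyanophenyl member, 2.37 Å, about the same; the difluoromethyl member, 2.42 Å; the methoxymethyl member, 2.47 Å. Does that distance go along with the barrier here?

Among the eight members, in six of the nine pairs that differ in both, the lower barrier in electronic energy above the complex of the two partners at ωB97M-V/def2-TZVP//B3LYP-D3(BJ)/def2-SVP in the gas phase goes with the longer C4-O9 distance at the transition state, in the other three with the shorter: the two do not go one way together.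

Now the charge on C7 in the reactant. The two open-chain members show -0.10 e on C7 at the reactant end of the path for the methoxymethyl member and -0.10 e on C7 at the reactant end of the path for the difluoromethyl member. Follow C7 on to the transition state in those two members, and you find 0.04 e on C7 at the transition state of the methoxymethyl member and 0.01 e on C7 at the transition state of the difluoromethyl member. Back at the reactant end, the two members with a fluorine next to the ring carbon bound to C7 show -0.06 e on C7 at the reactant end of the path for the 2-fluorophenyl member and -0.08 e on C7 at the reactant end of the path for the pentafluorophenyl member. The two members whose ring groups stand one ring atom beyond that neighbour show -0.07 e on C7 at the reactant end of the path for the 3-cyanophenyl member and -0.06 e on C7 at the reactant end of the path for the 3,5-difluorophenyl member. The two members whose ring group stands opposite the carbon bound to C7 show -0.07 e on C7 at the reactant end of the path for the 4-bromophenyl member and -0.06 e on C7 at the reactant end of the path for the 4-cyanophenyl member. You now hold all eight charges, so lay them beside the barriers and ask for a straight line. Across the series the barrier in electronic energy above the complex of the two partners at ωB97M-V/def2-TZVP//B3LYP-D3(BJ)/def2-SVP in the gas phase shows no usable straight-line relation with the charge on C7 at the reactant end of the path.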